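On the ring of `O=C(c1ccc[c:7]([N+:2]#[C-:9])c1)C(F)(F)F`, C7 carries an isocyano group. N2 is the atom bonded to the ring and bears a formal positive charge, while C9 is the terminal carbon, bears a formal negative charge and is triple-bonded to N2. A trifluoroacetyl group stands meta to C7, with one ring carbon between its point of attachment and C7. The reaction as drawn is `O=C(c1ccc[c:7]([N+:2]#[C-:9])c1)C(F)(F)F>>O=C(c1ccc[c:7]([C:9]#[N:2])c1)C(F)(F)F`. Reading the two sides against each other, C7-N2 breaks and C7-C9 forms. The two atoms stay joined by a triple bond on both sides, but in the product the carbon is the one on the ring and the nitrogen is terminal. The product carries no formal charges, and the ring and the trifluoroacetyl group are drawn identically on both sides. As drawn, from left to right, this step is a rearrangement of an isocyanide to a nitrile.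

How high above the reactant does the saddle point of this step lie? And does one saddle point have one barrier, or does the number depend on how the energy of unchanged structures is evaluated? A convention has to come first: unless something else is named, an energy here is an electronic energy at ωB97M-V/def2-TZVP on geometries from B3LYP-D3(BJ)/def2-SVP in the gas phase, and a barrier is counted from the reactant at its lowest located minimum. On that footing, the calculation gives a barrier in electronic energy above the reactant at its lowest located minimum at ωB97M-V/def2-TZVP//B3LYP-D3(BJ)/def2-SVP in the gas phase that comes to 37.2 kcal/mol.

The structures can now be held fixed while the method for the energy is exchanged. Set side by side, on the geometries optimised at B3LYP-D3(BJ)/def2-SVP, the saddle point's and those of the minima on both sides, the barrier in electronic energy above the reactant at its lowest located minimum in the gas phase comes to 42.4 kcal/mol at B3LYP-D3(BJ)/def2-SVP, 39.6 kcal/mol at B3LYP-D3(BJ)/def2-TZVP, 41.3 kcal/mol at PBE0-D3(BJ)/def2-SVP, 38.4 kcal/mol at ωB97X-D/6-311+G(d,p) and 37.2 kcal/mol at ωB97M-V/def2-TZVP. Each of these numbers belongs to the same saddle point. The natural reference for comparison is the method that produced the geometries. Measured against it with the basis set enlarged, in electronic energy in the gas phase, the change from B3LYP-D3(BJ)/def2-SVP to B3LYP-D3(BJ)/def2-TZVP//B3LYP-D3(BJ)/def2-SVP lowers the barrier, counted from the reactant at its lowest located minimum, by 2.8 kcal/mol. The second comparison exchanges both functional and basis set: in electronic energy in the gas phase, the change from B3LYP-D3(BJ)/def2-SVP to ωB97X-D/6-311+G(d,p)//B3LYP-D3(BJ)/def2-SVP lowers the barrier, counted from the reactant at its lowest located minimum, by 3.9 kcal/mol.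

Where does the step lead once the saddle point is passed, and how does the nitrile lie relative to the isocyanide? The step has a -19.0 kcal/mol reaction energy in electronic energy between the minima at the two ends of the path at B3LYP-D3(BJ)/def2-SVP in the gas phase. It also has a -19.4 kcal/mol reaction energy in electronic energy between the minima at the two ends of the path at ωB97M-V/def2-TZVP//B3LYP-D3(BJ)/def2-SVP in the gas phase.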